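Two bonds have to form and two have to break in `CC(=O)[c:7]1nc[cH:8][n:2][n:5]1.COC(=O)CC[C:1]#[CH:3]>>COC(=O)CC[c:1]1[c:7](C(C)=O)nc[cH:8][cH:3]1.[N:2]#[N:5]`: C7-C1 and C8-C3 are the new bonds, while C7-N5 and N2-C8 are lost. The left-hand molecule is a six-membered ring with three nitrogen atoms and an acetyl group. In that ring, C7 bears the acetyl group and is bonded to N5, N5 is bonded to N2, and N2 is bonded to C8. C7 and C8 stand opposite each other. The partner is a terminal alkyne: C1 bears the chain that ends in the methyl ester, and C3 bears hydrogen. In the product, C1 and C3 are neighbouring atoms of a new six-membered ring, and N2 and N5 have left as dinitrogen.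

How many kinetic steps lie between the reactants and dinitrogen, and does a bicyclic adduct exist as a minimum on the way? The step drawn here, read from left to right, is a Diels-Alder reaction of a triazine or pyridazine with an alkyne in which dinitrogen leaves in the same kinetic step. From the saddle point the path followed at this level leads down to the aromatic ring and dinitrogen and passes the bicyclic adduct's geometry without stopping at a minimum.

How high is the saddle point of this step? Unless the sentence names something else, read every energy as electronic energy at ωB97M-V/def2-TZVP on geometries from B3LYP-D3(BJ)/def2-SVP in the gas phase and every barrier as measured from the separated molecules. The step carries a barrier that comes to 22.1 kcal/mol in electronic energy above the separated molecules at ωB97M-V/def2-TZVP//B3LYP-D3(BJ)/def2-SVP in the gas phase.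

What becomes of this number when the structures stay as they are and the level of theory changes? Keeping the structures of the saddle point and of the minima on both sides as B3LYP-D3(BJ)/def2-SVP gave them, the barrier in electronic energy above the separated molecules in the gas phase is 17.1 kcal/mol at B3LYP-D3(BJ)/def2-SVP, 19.6 kcal/mol at M06-2X/6-31G(d), 22.8 kcal/mol at ωB97X-D/6-311+G(d,p), 21.4 kcal/mol at ωB97X-D/def2-SVP and 22.1 kcal/mol at ωB97M-V/def2-TZVP. Each of these levels can now be set against the one that supplied the geometries. In the first comparison, from B3LYP-D3(BJ)/def2-SVP to M06-2X/6-31G(d)//B3LYP-D3(BJ)/def2-SVP the barrier, counted from the separated molecules, rises by 2.5 kcal/mol; both barriers are in electronic energy in the gas phase. In the second, from B3LYP-D3(BJ)/def2-SVP to ωB97X-D/def2-SVP//B3LYP-D3(BJ)/def2-SVP the barrier, counted from the separated molecules, rises by 4.3 kcal/mol; both barriers are in electronic energy in the gas phase. In the third, from B3LYP-D3(BJ)/def2-SVP to ωB97X-D/6-311+G(d,p)//B3LYP-D3(BJ)/def2-SVP the barrier, counted from the separated molecules, rises by 5.7 kcal/mol; both barriers are in electronic energy in the gas phase.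

There remains the end of the path, the substituted pyridine ring and dinitrogen. The step has a -98.1 kcal/mol reaction energy in electronic energy between the minima at the two ends of the path at B3LYP-D3(BJ)/def2-SVP in the gas phase. The same path has a -100.1 kcal/mol reaction energy in electronic energy between the minima at the two ends of the path at ωB97M-V/def2-TZVP//B3LYP-D3(BJ)/def2-SVP in the gas phase.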